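In `CC(=O)OC[C:4]#[N+:7][CH-:8]/[CH:6]=[N:5]/C>>CC(=O)OC[c:4]1[n:5](C)[cH:6][cH:8][n:7]1`, the one bond to be made is C4-N5, and what has to be broken is one component each of the multiple bonds C4-N7 and C6-N5. As drawn, from left to right, this step is a ring closure of a C-imidoyl nitrile ylide to an imidazole. The reactant is an open chain with two formal charges, positive on N7 and negative on C8. C4 is bound to N7 by a triple bond and carries the acetoxymethyl group, whose methylene carbon links it to the ester oxygen. C8 bears one hydrogen and is joined by a single bond to C6, which also bears one hydrogen and is double-bonded to N5. N5 carries a methyl group. N7 has only two neighbours, C4 and C8. The product is an imidazole with no formal charges, a ring of five atoms. The new bond C4-N5 closes this ring, and C4 now stands between N5 and N7. C8-C6 rises to a double bond, and C6-N5 drops to a single bond. C4-N7 is drawn as a double bond in the product. The geometries come from B3LYP-D3(BJ)/def2-SVP and stay the same at both levels; electronic energies in the gas phase are used throughout; reaction energies are differences between the reactant and the product, each at its lowest located minimum. This step's reaction energy reads -58.8 kcal/mol at B3LYP-D3(BJ)/def2-SVP and -54.7 kcal/mol at B3LYP-D3(BJ)/def2-TZVP; that is a shift of +4.1 kcal/mol. For this class (77 counted steps), the median shift is +2.9 kcal/mol, with eight of ten between +2.5 kcal/mol and +3.7 kcal/mol; among those counted, this step lies over that span. For a further step of this class, its reaction energy at B3LYP-D3(BJ)/def2-SVP plus 2.9 kcal/mol stands for the one at B3LYP-D3(BJ)/def2-TZVP, usually to within 0.8 kcal/mol (how far that span reaches from its median); such a margin covers the move from one level to the other and says nothing of the error left at the second. On this step: -58.8 kcal/mol plus 2.9 kcal/mol gives -55.9 kcal/mol, against -54.7 kcal/mol at B3LYP-D3(BJ)/def2-TZVP; the two values lie 1.2 kcal/mol apart, outside the margin; if the 2.9 kcal/mol is left out, the gap comes to 4.1 kcal/mol.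

How often such an estimate holds was counted on some computed cases of the class; for further cases it may hold less often.

B3LYP-D3(BJ)/def2-TZVP puts this step's reaction energy too high: on the same geometries ωB97M-V/def2-TZVP gives -64.0 kcal/mol.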